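In `C/[C:2](O)=[C:5](C)\[C:9](N)=[CH:1]/N>>C[C@@:2]1(O)[C@@:9]2(N)[C@@H:1](N)[C@:5]21C`, C2 bears a methyl group and a hydroxyl group, C5 a methyl group, C9 an amino group, and C1 an amino group and a hydrogen atom. In this step two carbon-carbon bonds form and two carbon-carbon double bonds become single bonds; the steps of its class, steps that start from one molecule, taken from a public data set and computed anew, all share this pattern of bonds between the same elements. Of a structure only the changing bonds, and which of them have an atom in common, decide on membership; 9 non-hydrogen atoms is the largest member's size. The reactant is an open-chain conjugated diene: the double bonds C2-C5 and C9-C1 are joined through a single bond between C5 and C9. C2 and C1 are the two ends of this chain, and C5 and C9 are its inner atoms. Oxygen sits on one end and nitrogen on the other, and the inner atom C9 also carries nitrogen, whereas C5 carries a carbon substituent. One molecule enters the step and one leaves it. C2-C9 forms between one end of the chain and the inner atom two bonds along from it, and C5-C1 forms in the same step between the other end and the other inner atom. C2-C5 and C9-C1 each drop to a single bond. New in the product are two three-membered rings, one of C2, C5 and C9 and one of C1, C5 and C9, which share the atoms C5 and C9, and each of the four reacting carbons now bears four single bonds. Counted from the minimum at the reactant end of the path: electronic energies, gas phase, geometries from B3LYP-D3(BJ)/def2-SVP throughout. Between B3LYP-D3(BJ)/def2-SVP and ωB97M-V/def2-TZVP this step's barrier moves by -3.1 kcal/mol: from 71.6 kcal/mol to 68.5 kcal/mol. In its class, 53 steps computed alike, the same change comes to +0.1 kcal/mol in the median and to between -5.1 kcal/mol and +2.6 kcal/mol in eight of ten: this step lies inside that span. A small median move, +0.1 kcal/mol: the allowance is what to mind; what carries over to a next step computed alike is the barrier at B3LYP-D3(BJ)/def2-SVP plus the class's median, with an allowance of 5.2 kcal/mol, as an estimate of the barrier at ωB97M-V/def2-TZVP: of the steps counted, eight of ten or more bear that out. Taken as it is, this step's barrier at B3LYP-D3(BJ)/def2-SVP misses the one at ωB97M-V/def2-TZVP by 3.1 kcal/mol; the sum with the median, 71.7 kcal/mol, is 3.2 kcal/mol off, within the allowance; here the barrier at B3LYP-D3(BJ)/def2-SVP taken as it is lies nearer than the sum. The 53 steps counted include this step.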